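What is the barrier of this step, when one saddle point can be quoted as several different numbers?

Start with the drawing: `C/[N+:7]([CH2-:1])=[CH:9]\[C:5](C)=O.c1cc(C[C:6]#[CH:8])co1>>C[N:7]1[CH2:1][C:6](Cc2ccoc2)=[CH:8][C@@H:9]1[C:5](C)=O`. In `[CH2-:1]/[N+:7](C)=[CH:9]/[C:5](C)=O`, C9 bears an acetyl group and one hydrogen, C1 is a methylene end, and N7, between them, carries a methyl group. In `[CH:8]#[C:6]Cc1ccoc1`, C8 is the terminal alkyne carbon with its hydrogen, and C6 bears the furylmethyl group. Two bonds form: C9-C8 and C1-C6. The product `CC(=O)[C@H]1C=C(Cc2ccoc2)CN1C` holds a five-membered ring with one nitrogen in it.

As drawn, from left to right, this step is a 1,3-dipolar cycloaddition of an azomethine ylide to an alkyne.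

The forecaster reasoned that the acetyl group on C9 would steady the ylide and the transition state. It reasoned that an alkyne without activating conjugation would overlap only moderately with the ylide. So the barrier should stand above that of an electron-poor partner. The forecaster expected a strong release of energy when one alkyne pi bond and the ylide's delocalized system became two strong sigma bonds. It reasoned that losing the ylide's delocalization would temper that release somewhat.

What follows is electronic energy at ωB97M-V/def2-TZVP on geometries from B3LYP-D3(BJ)/def2-SVP in the gas phase, with each barrier counted from the separated molecules, wherever nothing else is named. The calculation places this step at a barrier of 3.8 kcal/mol at ωB97M-V/def2-TZVP//B3LYP-D3(BJ)/def2-SVP in the gas phase, in electronic energy, above the separated molecules. The blind forecast of 16.0 kcal/mol for the barrier in electronic energy above the separated molecules at ωB97M-V/def2-TZVP//B3LYP-D3(BJ)/def2-SVP in the gas phase turned out 12.2 kcal/mol too high.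

Now take the other kinds of energy in turn. Next along the line stands a barrier of 4.8 kcal/mol at ωB97M-V/def2-TZVP//B3LYP-D3(BJ)/def2-SVP in the gas phase, in electronic energy with zero-point energy, above the separated molecules. After that comes a barrier of 4.6 kcal/mol at ωB97M-V/def2-TZVP//B3LYP-D3(BJ)/def2-SVP in the gas phase, in enthalpy, above the separated molecules. Going from electronic energy to enthalpy at B3LYP-D3(BJ)/def2-SVP in the gas phase moves the barrier, counted from the separated molecules, by 0.8 kcal/mol: the two values count as about the same.

The free energy of activation is the difference in free energy between the saddle point and the separated reactants, the quantity that enters a rate. Its harmonic form comes to a barrier of 16.8 kcal/mol at ωB97M-V/def2-TZVP//B3LYP-D3(BJ)/def2-SVP in the gas phase, in free energy (harmonic, 1 atm), above the separated molecules. A different treatment of the low modes gives a barrier of 18.3 kcal/mol at ωB97M-V/def2-TZVP//B3LYP-D3(BJ)/def2-SVP in the gas phase, in free energy (low modes after Grimme, 1 atm), above the separated molecules. The standard state is the last choice, and with it the step shows a barrier of 16.4 kcal/mol at ωB97M-V/def2-TZVP//B3LYP-D3(BJ)/def2-SVP in the gas phase, in free energy (low modes after Grimme, 1 M), above the separated molecules. Going from electronic energy to free energy (low modes after Grimme, 1 M) at B3LYP-D3(BJ)/def2-SVP in the gas phase raises the barrier, counted from the separated molecules, by 12.6 kcal/mol.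

And where does the step lead? The step shows a reaction energy of -76.7 kcal/mol at ωB97M-V/def2-TZVP//B3LYP-D3(BJ)/def2-SVP in the gas phase, in electronic energy, between the separate, relaxed molecules of the two sides. The blind forecast of -55.0 kcal/mol for the reaction energy in electronic energy between the separate, relaxed molecules of the two sides at ωB97M-V/def2-TZVP//B3LYP-D3(BJ)/def2-SVP in the gas phase turned out 21.7 kcal/mol too high. The path shows a reaction energy of -68.1 kcal/mol at ωB97M-V/def2-TZVP//B3LYP-D3(BJ)/def2-SVP in the gas phase, in electronic energy, between the minima at the two ends of the path. The same path also shows a reaction energy of -63.0 kcal/mol at B3LYP-D3(BJ)/def2-SVP in the gas phase, in electronic energy, between the minima at the two ends of the path.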